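`CO[B:3](OC)[C@H:2]1[CH:8]=[CH:5][CH:4]=[C:7]1c1ccncc1`

Study notes, boryl shift on a cyclopentadiene ring. The boron B3, with its two methoxy groups, sits on C2, and C2 also keeps one hydrogen. C2 is the one saturated carbon of the five-membered ring. Its neighbour C7 carries a pyridyl group, joined through the ring carbon opposite the pyridine nitrogen, and C7 is a double-bonded ring carbon with no hydrogen. The other ring atoms are C8, C5 and C4, each with one hydrogen. The step as drawn: `CO[B:3](OC)[C@H:2]1[CH:8]=[CH:5][CH:4]=[C:7]1c1ccncc1>>CO[B:3](OC)[C@@:7]1(c2ccncc2)[CH:2]=[CH:8][CH:5]=[CH:4]1`. Reading the two sides, B3-C7 forms and B3-C2 breaks in the same step. In the drawing C2-C8 and C4-C5 rise to double bonds, while C7-C4 and C5-C8 drop to single bonds. C7 ends up as a saturated carbon holding B3, the pyridyl group, C2 and C4.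

The step drawn here, read from left to right, is a [1,5]-sigmatropic shift of a boryl group around a cyclopentadiene ring.

From the structures one would expect boron to bridge C2 and C7 at one saddle point, with its empty orbital taking density from the ring. The forecaster reasoned that an electron-deficient boron would tolerate such a bridge. The methoxy groups should make that orbital less available, and the new bond at C7 should cost the conjugation of the pyridyl group with the diene. The forecaster concluded that these costs would raise the barrier. The forecaster reasoned that the product should lie above the reactant and that the transition state should be late. Both bond changes should run through the same bridge, so the forecaster expected them to move in concert. The path would then run in one smooth stage.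

Now to the path along the ring edge. What follows is electronic energy at B3LYP-D3(BJ)/def2-SVP in the gas phase wherever nothing else is named, with each barrier counted from the minimum at the reactant end of the path. The bond orders are of Wiberg's kind, in the IAO basis.

Look at the atoms on either side of B3: at 50% of the stretch of the path in which the bonds change the electronic energy at B3LYP-D3(BJ)/def2-SVP in the gas phase is 18.5 kcal/mol above the minimum at the reactant end of the path, with B3-C7 at 1.90 Å (bond order 0.37), B3-C2 at 1.78 Å (0.57). Where does the transition state lie? The transition state lies at 56% of the stretch of the path in which the bonds change. The blind forecast that the transition state would be late does not hold: judged by how far the bond changes have come at the transition state, 53% on average (under 40% early, over 60% late), the transition state is central; the per cent of the stretch says where it lies on the way, which is another measure.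

In what sequence do B3-C7 and B3-C2 change? B3-C7 is half changed at 53% of the stretch of the path in which the bonds change, and B3-C2 is half changed at 55% of that stretch. On that sequence, the blind forecast that the two bonds would change together along the path is left without a verdict here. For the profile as a whole, the forecast that the path would run in one stage holds: the path has a single stage.

Then B3 again, with C7 and C2 in view: at 76% of the stretch of the path in which the bonds change the electronic energy at B3LYP-D3(BJ)/def2-SVP in the gas phase is 14.1 kcal/mol above the minimum at the reactant end of the path, with B3-C7 at 1.66 Å (bond order 0.74), B3-C2 at 2.13 Å (0.17). The point at 76% of that stretch is not the path's end: its energy stands 5.5 kcal/mol above the minimum at the product end of the path. For the whole step the calculation has a reaction energy of 8.6 kcal/mol in electronic energy between the minima at the two ends of the path at B3LYP-D3(BJ)/def2-SVP in the gas phase.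

How high is the climb? The calculation gives a barrier of 18.2 kcal/mol in electronic energy above the minimum at the reactant end of the path at ωB97M-V/def2-TZVP//B3LYP-D3(BJ)/def2-SVP in the gas phase, set beside a barrier of 19.3 kcal/mol in electronic energy above the minimum at the reactant end of the path at B3LYP-D3(BJ)/def2-SVP in the gas phase. The blind forecast of 23.0 kcal/mol for the barrier in electronic energy above the minimum at the reactant end of the path at B3LYP-D3(BJ)/def2-SVP in the gas phase was 3.7 kcal/mol too high.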